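`CCC[C:4]#[N+:6][S-:9].C[C:1](C)=[CH2:5]>>CCC[C:4]1=[N:6][S:9][CH2:5][C:1]1(C)C`

`CCC[C:4]#[N+:6][S-:9].CS[C:1](C)=[CH2:5]>>CCC[C:4]1=[N:6][S:9][CH2:5][C@@:1]1(C)SC`

Each of the two reactions drawn here, read from left to right, is a 1,3-dipolar cycloaddition of a nitrile sulfide to an alkene.

The methyl member and the methylthio member differ in one group: the alkene of the methyl member carries two methyl groups on C1, and the alkene of the methylthio member carries one methyl group and one methylthio group there, bound to C1 through its sulfur. The nitrile sulfide is the same in both members: a propyl group on C4, a triple bond from C4 to N6, and S9 on N6, with a formal positive charge on N6 and a formal negative charge on S9. In each alkene, C1 is doubly bonded to C5, an unsubstituted methylene end. Two bonds form: C4-C1 joins the nitrile carbon to the substituted alkene carbon, and S9-C5 joins the terminal sulfur to the methylene end. No bond breaks. C1-C5 drops to a single bond, and C4-N6 drops to a double bond. The changed group thus stands directly on an atom that gains a bond. Each product is a neutral five-membered ring of one sulfur, one nitrogen and three carbons. The propyl group stays on C4, and C5 is the ring methylene between S9 and C1. In the product of the methylthio member, C1 is a stereocentre, drawn in one configuration.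

Two barriers that lie 1.0 kcal/mol or less apart count as too close to call; both members' barriers are counted from the separated molecules; the numbers compared are barriers at B3LYP-D3(BJ)/def2-SVP in the gas phase; one set of geometries, from B3LYP-D3(BJ)/def2-SVP, serves both kinds of energy, and the harmonic frequencies come from there too; to get the zero-point-corrected energy, the harmonic vibrations' zero-point energy is added to the electronic energy.

The methyl member comes to a barrier of 8.7 kcal/mol in electronic energy, the methylthio member to one of 5.3 kcal/mol; the methylthio member's is the lower by 3.4 kcal/mol.

In the zero-point-corrected energy the barrier is 9.7 kcal/mol for the methyl member and 6.1 kcal/mol for the methylthio member; the methylthio member's is the lower by 3.6 kcal/mol.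

From electronic energy to the zero-point-corrected energy the methyl member's barrier moves by +1.0 kcal/mol and the methylthio member's by +0.8 kcal/mol: the gap (the methylthio member's barrier less the methyl member's) goes from -3.4 kcal/mol to -3.6 kcal/mol and so moves by 0.2 kcal/mol.

With 522 pairs of 364 reactions of this class counted, a single barrier moves by a median of 1.1 kcal/mol, the gap of a pair by a median of 0.1 kcal/mol, signs left aside; eight of ten gaps stay within 0.3 kcal/mol; counted over the 284 pairs whose gap is called in electronic energy: the same order in the zero-point-corrected energy in 270, the other order in none, too close to call in 14; the count takes in this pair too.

For a further pair of this class, take the gap in electronic energy as the estimate of the gap in the zero-point-corrected energy, usually to within 0.3 kcal/mol; a single barrier is another matter: its median move, 1.1 kcal/mol, is at least twice the gap's, 0.1 kcal/mol; the 0.3 kcal/mol comes from the spread of the gaps' moves and says nothing of the error of the harmonic treatment.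

For this pair the gap's move is 0.2 kcal/mol: within the 0.3 kcal/mol that covers eight cases of ten; the pair's order holds: the methylthio member has the lower barrier in electronic energy and in the zero-point-corrected energy.

How often such an estimate holds was counted on some computed cases of the class; for further cases it may hold less often.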